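In `[H]/[N:7]=[C:9](/C=C)[CH2:5][CH:8](C)[OH:4]>>C[CH:8]=[O:4].C=C[C:9]([NH2:7])=[CH2:5]`, N7-H4 has to be made, and O4-H4 and C8-C5 have to be broken: what kind of step is this, and what barrier does the calculation give for it?

The class of this step gathers steps that start from one molecule, drawn from a public data set and recomputed alike, in each of which, as here, a hydrogen-nitrogen bond forms, a carbon-carbon bond breaks, a hydrogen-oxygen bond breaks, a carbon-carbon single bond becomes a double bond, a carbon-oxygen single bond becomes a double bond and a carbon-nitrogen double bond becomes a single bond. The class takes in which changing bonds share an atom and leaves out all else in a structure; in size the members go up to 10 non-hydrogen atoms.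

Let us read the drawing slowly. The reactant is one open-chain molecule that holds an imine and an alcohol. The imine carbon C9 carries a vinyl group, and its double bond runs to N7, which bears one hydrogen. From C9 the chain passes through the methylene carbon C5 to C8. That carbon bears a methyl group, one hydrogen and the hydroxyl oxygen O4, whose hydrogen is H4. O4-H4 breaks and N7-H4 forms, which takes H4 from oxygen to nitrogen. C8-C5 breaks, and that cuts the molecule in two. In the same step C8-O4 rises to a double bond, C5-C9 rises to a double bond, and C9-N7 drops to a single bond. At the saddle point H4, O4, C8, C5, C9 and N7 form a ring of six atoms. One product is acetaldehyde, with C8 now a carbonyl carbon. The other is a diene in which C9 bears an amino group and C5 is a methylene end.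

Gas phase, electronic energies, barriers from the minimum at the reactant end of the path; the geometries come from B3LYP-D3(BJ)/def2-SVP. Between B3LYP-D3(BJ)/def2-SVP and ωB97M-V/def2-TZVP this step's barrier moves by +6.4 kcal/mol: from 35.3 kcal/mol to 41.7 kcal/mol. Among the 31 steps of its class computed alike the median move is +5.1 kcal/mol; between +3.4 kcal/mol and +7.3 kcal/mol lie eight of ten: this step lies inside that span. The barrier at ωB97M-V/def2-TZVP of a next step computed alike is estimated by its barrier at B3LYP-D3(BJ)/def2-SVP with the class's median added, give or take 2.2 kcal/mol: in the class itself that held for eight of ten or more of the steps. Taken as it is, this step's barrier at B3LYP-D3(BJ)/def2-SVP misses the one at ωB97M-V/def2-TZVP by 6.4 kcal/mol; with the median added it reads 40.4 kcal/mol and misses by 1.3 kcal/mol: within the allowance. The 31 steps counted include this step.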